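Looking at `CO[C:5]([S:8][CH2:6][CH:3]=[CH2:7])=[CH2:2]` beside `CO[C:5](=[S:8])[CH2:2][CH2:7][CH:3]=[CH2:6]`, the forecaster thought at once of an allyl group walking from sulfur to carbon through a cyclic array of six atoms. The drawn structures say what has to happen. S8-C6 breaks and C2-C7 forms. C2-C5 drops to a single bond while C5-S8 rises to a double bond. On the allyl side C3-C7 drops to a single bond and C6-C3 rises to a double bond. The methoxy group stays on C5 throughout.

For the height of the barrier, the forecaster reasoned that the methoxy group on C5 would feed electrons into the vinyl part and so ease the passage. It reasoned that sulfur, large and polarizable, would let go of C6 more readily than oxygen would. Both effects were expected to bring the barrier below that of a plain oxygen analogue.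

For the geometry, the forecaster pictured a chair with the two changing bonds moving roughly in step. The soft bond from sulfur to carbon was expected to be the more stretched of the two distances. The new carbon-carbon contact was expected to be somewhat the shorter one.

For the position of the saddle point, the forecaster argued that the new thiocarbonyl pi bond would be weaker than a carbonyl. The driving force should then be limited, and the transition state should sit midway between the two sides.

Now to the calculation. The optimised saddle point is a chair in which the reacting atoms form a ring of six, and it carries a single imaginary frequency of 396i cm-1. Along the route from one side to the other, the path has a single stage. I start my reading of the geometry with the new bond: the structure has C2-C7 measuring 2.25 Å at the transition state, against C2-C7 measuring 1.54 Å at the product end of the path. The blind forecast of 2.25 Å for C2-C7 at the transition state came out exactly right, which counts as a hit. The bond to sulfur starts as S8-C6 measuring 1.85 Å at the reactant end of the path, and the saddle point has S8-C6 measuring 2.28 Å at the transition state. On this second distance, the forecast of 2.45 Å for S8-C6 came out 0.17 Å too long.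

Lengths of unlike bonds are awkward to set side by side, and bond orders give another scale. A word on definitions: the charges are IAO charges and the bond orders are of Wiberg's kind, in the IAO basis, at B3LYP-D3(BJ)/def2-SVP. At the saddle point the computed values are C2-C7 with a bond order of 0.34 at the transition state and S8-C6 with a bond order of 0.52. Around the rest of the ring stand C5-S8 with a bond order of 1.28, C6-C3 with a bond order of 1.38 and C2-C5 with a bond order of 1.49, and the ring closes with C3-C7 with a bond order of 1.53. Put as progress, C2-C7 stands at 35% of its change in bond order, and S8-C6 stands at 46% of its change in bond order. Across the pair, on average the two forming and breaking bonds stand at 40% of their change in bond order. The six changes give a synchronicity of 0.86 at the transition state. As to where the saddle point lies, the blind forecast that the transition state would be central holds: the transition state is central.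

Next I look at the charge on sulfur. The computed charges are 0.09 e on S8 at the reactant end of the path and -0.07 e on S8 at the transition state.

That leaves the energies, and the convention comes with them: what follows is electronic energy at ωB97X-D/def2-TZVP on geometries from B3LYP-D3(BJ)/def2-SVP in the gas phase wherever nothing else is named, with each barrier counted from the reactant at its lowest located minimum. The two sides of the equation are linked by a -17.0 kcal/mol reaction energy in electronic energy between the separate, relaxed molecules of the two sides at ωB97X-D/def2-TZVP//B3LYP-D3(BJ)/def2-SVP in the gas phase. The climb to the chair is a barrier in electronic energy above the reactant at its lowest located minimum at ωB97X-D/def2-TZVP//B3LYP-D3(BJ)/def2-SVP in the gas phase that comes to 24.0 kcal/mol. For this number, the blind forecast of 27.0 kcal/mol for the barrier in electronic energy above the reactant at its lowest located minimum at ωB97X-D/def2-TZVP//B3LYP-D3(BJ)/def2-SVP in the gas phase came out 3.0 kcal/mol too high.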